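What can be read off the drawing before anything is computed? The azide `N#CC[N:4]=[N+:7]=[N-:8]` carries a cyanomethyl group on N4, N7 stands in the middle of the nitrogen chain with its formal positive charge, and N8 at the far end bears no substituent. The alkene `C[C:3](C1CCCC1)=[CH2:1]` has a bare methylene end, C1, and a carbon, C3, that bears a methyl group and a cyclopentyl ring.

What has to be decided is simple to state: which end of the azide goes to which end of the alkene? Two bonds form on each path, and the product ring has five atoms. The path called substituted carbon at substituted nitrogen, `N#CC[N:4]=[N+:7]=[N-:8].C[C:3](C1CCCC1)=[CH2:1]>>C[C@:3]1(C2CCCC2)[N:4](CC#N)[N:7]=[N:8][CH2:1]1`, forms N4-C3 and N8-C1. The path called substituted carbon at terminal nitrogen, `N#CC[N:4]=[N+:7]=[N-:8].C[C:3](C1CCCC1)=[CH2:1]>>C[C@:3]1(C2CCCC2)[N:8]=[N:7][N:4](CC#N)[CH2:1]1`, forms N4-C1 and N8-C3. On either path the alkene's C1-C3 drops to a single bond, and so does the azide's N4-N7.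

What would one expect from the structures alone? The forecaster reasoned that the cyano group would lower the azide's empty orbitals. The forecaster expected the alkene's filled orbital to matter most in the approach. The forecaster argued that this filled orbital would have its larger lobe on C1. The azide's empty orbital should have its larger lobe on N8. Matching these lobes would put N8 on C1 and N4 on C3. The forecaster judged that joining C3 to the nitrogen with the cyanomethyl arm would work against this pairing only in part. The forecaster expected that the substituted carbon at substituted nitrogen path would have the lower barrier and guessed a size for the gap.

Unless something else is named, barriers are counted from the separated molecules and given in electronic energy, in the gas phase, at ωB97M-V/def2-TZVP//B3LYP-D3(BJ)/def2-SVP. The blind forecast that the substituted carbon at substituted nitrogen path would have the lower barrier holds: the barrier in electronic energy above the separated molecules at ωB97M-V/def2-TZVP//B3LYP-D3(BJ)/def2-SVP in the gas phase on the substituted carbon at terminal nitrogen path, 18.6 kcal/mol, is higher than that on the substituted carbon at substituted nitrogen path, 17.4 kcal/mol. On the size of the margin, the blind forecast of 1.5 kcal/mol for the gap by which the substituted carbon at substituted nitrogen path would lie below the other, both barriers taken in electronic energy above the separated molecules at ωB97M-V/def2-TZVP//B3LYP-D3(BJ)/def2-SVP in the gas phase, came out 0.3 kcal/mol too large, which counts as a hit.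

Those are heights alone; what do the structures at those heights look like? By bond order is meant the Wiberg bond order in the IAO basis, by charge the IAO charge, at B3LYP-D3(BJ)/def2-SVP. At both transition states the reacting atoms form a ring of five atoms. Is that ring closing evenly at both ends? For one path, N4-C3 at the transition state of the substituted carbon at substituted nitrogen path, 2.25 Å, is longer than N8-C1, 2.10 Å. For the other, N4-C1 at the transition state of the substituted carbon at terminal nitrogen path, 2.19 Å, and N8-C3, 2.19 Å, are about the same. And where along the reaction do these two structures stand? The transition state is early in both paths.

What do the two barriers come to, set side by side? The substituted carbon at substituted nitrogen path is favoured over the substituted carbon at terminal nitrogen path, of the paths computed. In numbers, the barrier in electronic energy above the separated molecules at ωB97M-V/def2-TZVP//B3LYP-D3(BJ)/def2-SVP in the gas phase of the substituted carbon at substituted nitrogen path lies 1.2 kcal/mol below that of the substituted carbon at terminal nitrogen path.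

What, then, can be said to tell the two transition states apart? Start with the azide's two outer nitrogens. The charge on N4 at the transition state of the substituted carbon at terminal nitrogen path, -0.22 e, is more positive than that at the transition state of the substituted carbon at substituted nitrogen path, -0.25 e, while the charge on N8 at the transition state of the substituted carbon at terminal nitrogen path, -0.15 e, and that at the transition state of the substituted carbon at substituted nitrogen path, -0.15 e, are about the same. And the two alkene carbons? One saddle point carries 0.09 e on C3 at the transition state of the substituted carbon at substituted nitrogen path and -0.30 e on C1. The other saddle point carries 0.03 e on C3 at the transition state of the substituted carbon at terminal nitrogen path and -0.26 e on C1.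

What about the two products, measured against the starting molecules? The reaction energy in electronic energy between the separate, relaxed molecules of the two sides at ωB97M-V/def2-TZVP//B3LYP-D3(BJ)/def2-SVP in the gas phase on the substituted carbon at terminal nitrogen path, -36.5 kcal/mol, is lower than that on the substituted carbon at substituted nitrogen path, -34.1 kcal/mol.

One last question for a sceptical reader: how far does the gap hang on the level used for the energy? The barrier in electronic energy above the separated molecules at B3LYP-D3(BJ)/def2-SVP in the gas phase on the substituted carbon at terminal nitrogen path, 12.2 kcal/mol, is higher than that on the substituted carbon at substituted nitrogen path, 10.1 kcal/mol.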